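When I read a result like this, I look at the drawing before any number. Here it is: `COC(OC)[C:6](=[O:4])[CH:7]=[C:1]=[O:2].[CH:9]#[CH:3]>>COC(OC)[c:6]1[o:4][cH:9][cH:3][c:1](=[O:2])[cH:7]1`

The ketene carbon C1 carries O2 and is joined to C7, a carbon with one hydrogen. C7 is joined to the ketone carbon C6, which carries O4 and a dimethoxymethyl group. That group sits on the carbon next to O4, one of the two atoms that have to find a new partner. On the other side stands the alkyne, C9 and C3, with one hydrogen on each carbon and nothing else.

Two bonds form: O4-C9 and C1-C3. O4-C6 drops to a single bond, C7-C1 drops to a single bond, C3-C9 drops from a triple to a double bond, and C6-C7 gains double-bond character. The product has a six-membered ring with one oxygen in it, and the oxygen outside that ring stays on its carbon as a ketone. The step drawn here, read from left to right, is a [4+2] cycloaddition of an alpha-oxoketene with an alkyne to a 4H-pyran-4-one.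

So how high is the climb to this ring? Counted from where? With which method for the energy? And what do the surroundings do to the number?

Throughout, energies are given in electronic energy at ωB97M-V/def2-TZVP//B3LYP-D3(BJ)/def2-SVP in the gas phase, unless something else is named, and a barrier is counted from the separated molecules. For this saddle point the calculation arrives at a 23.5 kcal/mol barrier in electronic energy above the separated molecules at ωB97M-V/def2-TZVP//B3LYP-D3(BJ)/def2-SVP in the gas phase.

That count starts with the two molecules apart. The two partners also form a complex, a minimum of its own at the reactant end of the path, and the count can start there instead. From that complex the step costs a 25.6 kcal/mol barrier in electronic energy above the complex of the two partners at ωB97M-V/def2-TZVP//B3LYP-D3(BJ)/def2-SVP in the gas phase.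

Both counts describe one and the same saddle point. How far apart do the two starting points lie with the method that built the structures? Counted from the complex of the two partners the barrier in electronic energy at B3LYP-D3(BJ)/def2-SVP in the gas phase is 3.1 kcal/mol higher than counted from the separated molecules. Keep basis-set superposition in mind: with a double-zeta basis, partners that sit close use each other's basis functions, so the complex and the saddle point both come out a few kcal/mol too low relative to the separated molecules.

Now I hold the structures still and swap only the method used for the energy. Keeping the structures of the saddle point and of the minima on both sides as B3LYP-D3(BJ)/def2-SVP gave them, the barrier in electronic energy above the separated molecules in the gas phase is 16.6 kcal/mol at B3LYP-D3(BJ)/def2-SVP, 14.7 kcal/mol at B3LYP-D3(BJ)/6-31G(d), 19.7 kcal/mol at B3LYP-D3(BJ)/def2-TZVP and 23.5 kcal/mol at ωB97M-V/def2-TZVP.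

Two of these entries can also be read as shifts from the method that built the structures. In electronic energy in the gas phase, the change from B3LYP-D3(BJ)/def2-SVP to B3LYP-D3(BJ)/6-31G(d)//B3LYP-D3(BJ)/def2-SVP lowers the barrier, counted from the separated molecules, by 1.9 kcal/mol. In electronic energy in the gas phase, the change from B3LYP-D3(BJ)/def2-SVP to B3LYP-D3(BJ)/def2-TZVP//B3LYP-D3(BJ)/def2-SVP raises the barrier, counted from the separated molecules, by 3.1 kcal/mol.

Last come the surroundings, with two continuum models for each of two solvents. Going from the gas phase to a conductor-like polarizable continuum model of acetonitrile at B3LYP-D3(BJ)/def2-SVP, in electronic energy, raises the barrier, counted from the separated molecules, by 2.5 kcal/mol. The second model of that solvent comes next: going from the gas phase to the SMD (solvation model based on density) continuum model of acetonitrile at B3LYP-D3(BJ)/def2-SVP, in electronic energy, raises the barrier, counted from the separated molecules, by 2.2 kcal/mol. Then the other solvent: going from the gas phase to a conductor-like polarizable continuum model of toluene at B3LYP-D3(BJ)/def2-SVP, in electronic energy, raises the barrier, counted from the separated molecules, by 1.4 kcal/mol. Its second model completes the set: going from the gas phase to the SMD (solvation model based on density) continuum model of toluene at B3LYP-D3(BJ)/def2-SVP, in electronic energy, raises the barrier, counted from the separated molecules, by 1.1 kcal/mol.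

Where does the step lead once the ring is closed?

The step has a -54.8 kcal/mol reaction energy in electronic energy between the minima at the two ends of the path at ωB97M-V/def2-TZVP//B3LYP-D3(BJ)/def2-SVP in the gas phase.

It also has a -58.7 kcal/mol reaction energy in electronic energy between the minima at the two ends of the path at B3LYP-D3(BJ)/def2-SVP in the gas phase.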